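`C[N+:7]([B-:6](F)(F)[CH2:8][C:3](c1cccc(C#N)c1)=[CH2:5])=[CH2:1]`

Six atoms make up the ring in which the bonds change: C1, N7, B6, C8, C3 and C5 of `C[N+:7]([B-:6](F)(F)[CH2:8][C:3](c1cccc(C#N)c1)=[CH2:5])=[CH2:1]`. Read around the drawing, C1 is a methylene end double-bonded to the positively charged N7, which also carries a methyl group. N7 is joined to the negatively charged B6, and B6 bears two fluorine atoms and C8. C8 is joined to C3, and C3 holds a benzene ring with a cyano group and a double bond to C5, the second methylene end. C5 and C1 are the two ends of this open chain.

The step as drawn is `C[N+:7]([B-:6](F)(F)[CH2:8][C:3](c1cccc(C#N)c1)=[CH2:5])=[CH2:1]>>C[N:7]([B:6](F)F)[CH2:1][CH2:5][C:3](c1cccc(C#N)c1)=[CH2:8]`. C5-C1 forms and C8-B6 breaks. C3-C8 rises to a double bond, while C5-C3 and N7-C1 each drop to a single bond. B6-N7 is drawn as a single bond on both sides, with formal charges on B6 and N7 in the reactant and none on them in the product, `[CH2:8]=[C:3]([CH2:5][CH2:1][N:7](C)[B:6](F)F)c1cccc(C#N)c1`. There, C8 is the methylene end of the chain and boron bears two fluorine atoms and N7.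

The fork in this case lies in the shape of the ring and in nothing that the drawn bonds can show. Two rival paths leave the same reactant, change the same bonds and reach the same product. They go by two names, the allyl shift over the chair and the allyl shift over the boat, after the form of cyclohexane that the six atoms roughly take at the saddle point. Three questions stay open. How far have the changing bonds come at each saddle point? How high is each barrier? In what do the two saddle points differ?

For the geometry and the progress of the bonds, the charges are IAO charges and the bond orders are of Wiberg's kind, in the IAO basis, at B3LYP-D3(BJ)/def2-SVP. The optimised chair structure shows lengths of 2.09 Å for C5-C1 and 1.77 Å for C8-B6 at the transition state of the allyl shift over the chair path. Within this structure, at the transition state of the allyl shift over the chair path, C5-C1 is further along than C8-B6, and the transition state of the allyl shift over the chair path is early. Now the second ring shape. The optimised boat structure shows lengths of 2.10 Å for C5-C1 and 1.86 Å for C8-B6 at the transition state of the allyl shift over the boat path. For its place on the path, the transition state of the allyl shift over the boat path is central.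

The next question is the height of these two saddle points. Unless something else is named, an energy here is an electronic energy at ωB97M-V/def2-TZVP on geometries from B3LYP-D3(BJ)/def2-SVP in the gas phase and a barrier is counted from the reactant at its lowest located minimum. For this pair, from the allyl shift over the chair path to the allyl shift over the boat path the barrier in electronic energy above the reactant at its lowest located minimum at ωB97M-V/def2-TZVP//B3LYP-D3(BJ)/def2-SVP in the gas phase goes up by 9.1 kcal/mol, from 8.9 kcal/mol to 18.0 kcal/mol. The allyl shift over the chair path is favoured over the allyl shift over the boat path, of the paths computed. A second pair of numbers comes from the level of the geometries: the barrier in electronic energy above the reactant at its lowest located minimum at B3LYP-D3(BJ)/def2-SVP in the gas phase on the allyl shift over the boat path, 13.6 kcal/mol, is higher than that on the allyl shift over the chair path, 4.7 kcal/mol. The two paths share their end point as well, and the reaction energy in electronic energy between the reactant and the product, each at its lowest located minimum at ωB97M-V/def2-TZVP//B3LYP-D3(BJ)/def2-SVP in the gas phase on the allyl shift over the chair path, -23.8 kcal/mol, and that on the allyl shift over the boat path, -23.8 kcal/mol, are about the same.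

What, then, separates the two saddle points in structure? Set next to each other, the two paths are about the same in the C5-C1 distance, the charge on C8, the charge on B6 and the charge on C1, all at the transition state. C5 is the atom that takes up the new bond to C1, and the chair structure has a charge of -0.31 e on C5 at the transition state of the allyl shift over the chair path, beside a charge of -0.33 e on C5 at the transition state of the allyl shift over the boat path in the boat structure. The breaking bond to boron remains to be compared. For that bond, C8-B6 at the transition state of the allyl shift over the boat path, 1.86 Å, is longer than that bond at the transition state of the allyl shift over the chair path, 1.77 Å.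

Does the barrier go along with the C8-B6 distance at the transition state in this pair?

In this pair the lower barrier in electronic energy above the reactant at its lowest located minimum at ωB97M-V/def2-TZVP//B3LYP-D3(BJ)/def2-SVP in the gas phase goes with the shorter C8-B6 distance at the transition state.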